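Two bonds have to be made in `C/[N+:7]([O-:2])=[CH:4]/c1cccs1.CO[CH:3]=[CH2:5]>>CO[C@H:3]1[C@@H:4](c2cccs2)[N:7](C)[O:2][CH2:5]1`: C4-C3 forms, and O2-C5 forms. C4-N7 drops to a single bond, and C3-C5 drops to a single bond. In the nitrone, C4 carries the thiophene ring, N7 carries a methyl group and the formal plus charge, and O2 carries the formal minus charge. The product has neither charge. On the alkene, C3 bears the methoxy group and C5 is the methylene end. The drawn product is a five-membered ring made of C3, C4, N7, O2 and C5.

As drawn, from left to right, this step is a 1,3-dipolar cycloaddition of a nitrone to an alkene.

At the saddle point the reacting atoms form a ring of five atoms, and the shape is exo. That saddle point and the minima on both sides were optimised at B3LYP-D3(BJ)/def2-SVP, and every other level here is a single point on those structures. How high is the barrier at the level of the geometry? What does each other level give for this same saddle point?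

The level is B3LYP-D3(BJ)/def2-SVP in the gas phase, the energies are given in electronic energy and a barrier is counted from the complex of the two partners, unless something else is named. For this step the calculation finds a barrier that comes to 27.0 kcal/mol above the complex of the two partners, in electronic energy at B3LYP-D3(BJ)/def2-SVP in the gas phase. The first single point returns a barrier that comes to 29.9 kcal/mol above the complex of the two partners, in electronic energy at B3LYP/def2-SVP//B3LYP-D3(BJ)/def2-SVP in the gas phase. The next two levels share one name and differ in basis set, and the pair opens with a barrier that comes to 29.0 kcal/mol above the complex of the two partners, in electronic energy at M06-2X/6-311+G(d,p)//B3LYP-D3(BJ)/def2-SVP in the gas phase. Its partner has a barrier that comes to 31.1 kcal/mol above the complex of the two partners, in electronic energy at M06-2X/def2-TZVP//B3LYP-D3(BJ)/def2-SVP in the gas phase. A third name, again with two basis sets, brings a barrier that comes to 25.0 kcal/mol above the complex of the two partners, in electronic energy at PBE0-D3(BJ)/def2-SVP//B3LYP-D3(BJ)/def2-SVP in the gas phase. The last single point has a barrier that comes to 28.7 kcal/mol above the complex of the two partners, in electronic energy at PBE0-D3(BJ)/def2-TZVP//B3LYP-D3(BJ)/def2-SVP in the gas phase.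

Now the product end of the path, with the levels in the same order. The level of the geometry has a -6.8 kcal/mol reaction energy between the minima at the two ends of the path, in electronic energy at B3LYP-D3(BJ)/def2-SVP in the gas phase. The first single point brings a -6.0 kcal/mol reaction energy between the minima at the two ends of the path, in electronic energy at B3LYP/def2-SVP//B3LYP-D3(BJ)/def2-SVP in the gas phase. The opening level of the first pair has a -13.8 kcal/mol reaction energy between the minima at the two ends of the path, in electronic energy at M06-2X/6-311+G(d,p)//B3LYP-D3(BJ)/def2-SVP in the gas phase. Its partner shows a -12.0 kcal/mol reaction energy between the minima at the two ends of the path, in electronic energy at M06-2X/def2-TZVP//B3LYP-D3(BJ)/def2-SVP in the gas phase. The second pair opens with a -13.9 kcal/mol reaction energy between the minima at the two ends of the path, in electronic energy at PBE0-D3(BJ)/def2-SVP//B3LYP-D3(BJ)/def2-SVP in the gas phase. Its partner closes the series with a -10.3 kcal/mol reaction energy between the minima at the two ends of the path, in electronic energy at PBE0-D3(BJ)/def2-TZVP//B3LYP-D3(BJ)/def2-SVP in the gas phase.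

How far does each barrier stand from the one at the level of the geometry? The dispersion term comes up on its own. At B3LYP-D3(BJ)/def2-SVP, in electronic energy, the D3(BJ) dispersion term lowers the barrier, counted from the complex of the two partners, by 2.9 kcal/mol. Taking the first pair, with B3LYP-D3(BJ)/def2-SVP as the reference, M06-2X/6-311+G(d,p)//B3LYP-D3(BJ)/def2-SVP gives a barrier, counted from the complex of the two partners, that is 2.0 kcal/mol higher, in electronic energy in the gas phase. For its second basis set, with B3LYP-D3(BJ)/def2-SVP as the reference, M06-2X/def2-TZVP//B3LYP-D3(BJ)/def2-SVP gives a barrier, counted from the complex of the two partners, that is 4.1 kcal/mol higher, in electronic energy in the gas phase. Turning to the other pair, with B3LYP-D3(BJ)/def2-SVP as the reference, PBE0-D3(BJ)/def2-SVP//B3LYP-D3(BJ)/def2-SVP gives a barrier, counted from the complex of the two partners, that is 2.0 kcal/mol lower, in electronic energy in the gas phase. And for its second basis set, with B3LYP-D3(BJ)/def2-SVP as the reference, PBE0-D3(BJ)/def2-TZVP//B3LYP-D3(BJ)/def2-SVP gives a barrier, counted from the complex of the two partners, that is 1.7 kcal/mol higher, in electronic energy in the gas phase.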